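Look at what stands on the board: `c1ccc([N+:9](=[CH2:3])[O-:6])cc1.C1CC1[CH:8]=[CH2:1]>>c1ccc([N:9]2[CH2:3][C@H:8](C3CC3)[CH2:1][O:6]2)cc1`. On the left, N9 carries a phenyl ring and the formal positive charge; O6, bonded to it, carries the formal negative charge, and C3 is a methylene end. On the alkene, C8 bears the cyclopropyl group and C1 is the other methylene end. Which bonds must form? Read the product: C3-C8 and O6-C1 are new, and a five-membered ring closes through N9, C3, C8, C1 and O6. C3-N9 drops to a single bond, and so does C8-C1.

The step drawn here, read from left to right, is a 1,3-dipolar cycloaddition of a nitrone to an alkene.

Take the exo saddle point of this step. How high is its barrier? Several numbers can answer, all of them correct. Which kind of energy are you quoting, and from which zero are you counting?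

What follows is electronic energy at ωB97M-V/def2-TZVP on geometries from B3LYP-D3(BJ)/def2-SVP in the gas phase, with each barrier counted from the separated molecules, wherever nothing else is named. The calculation gives a barrier of 11.4 kcal/mol above the separated molecules, in electronic energy at ωB97M-V/def2-TZVP//B3LYP-D3(BJ)/def2-SVP in the gas phase.

Now go through the kinds of energy in turn. Take the zero-point term next: here you have a barrier of 12.8 kcal/mol above the separated molecules, in electronic energy with zero-point energy at ωB97M-V/def2-TZVP//B3LYP-D3(BJ)/def2-SVP in the gas phase. For the enthalpy you get a barrier of 12.2 kcal/mol above the separated molecules, in enthalpy at ωB97M-V/def2-TZVP//B3LYP-D3(BJ)/def2-SVP in the gas phase.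

The free energy of activation is the free-energy difference between the transition state and the chosen starting point, the quantity that goes into a rate. Here you read a barrier of 25.4 kcal/mol above the separated molecules, in free energy (harmonic, 1 atm) at ωB97M-V/def2-TZVP//B3LYP-D3(BJ)/def2-SVP in the gas phase. What about the low modes? Their treatment brings you to a barrier of 26.4 kcal/mol above the separated molecules, in free energy (low modes after Grimme, 1 atm) at ωB97M-V/def2-TZVP//B3LYP-D3(BJ)/def2-SVP in the gas phase. And the standard state? Switch it, and the harmonic treatment gives a barrier of 23.5 kcal/mol above the separated molecules, in free energy (harmonic, 1 M) at ωB97M-V/def2-TZVP//B3LYP-D3(BJ)/def2-SVP in the gas phase. On that same standard state, the low-mode treatment gives a barrier of 24.5 kcal/mol above the separated molecules, in free energy (low modes after Grimme, 1 M) at ωB97M-V/def2-TZVP//B3LYP-D3(BJ)/def2-SVP in the gas phase.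

Now the zero. From where do you count? Two partners offer two starting points: the separated molecules, and the complex that they form. From the complex, the calculation has a barrier of 16.5 kcal/mol above the complex of the two partners, in electronic energy at ωB97M-V/def2-TZVP//B3LYP-D3(BJ)/def2-SVP in the gas phase. With the low modes treated as before, the same zero yields a barrier of 19.4 kcal/mol above the complex of the two partners, in free energy (low modes after Grimme, 1 atm) at ωB97M-V/def2-TZVP//B3LYP-D3(BJ)/def2-SVP in the gas phase.

The distance between the two zeros has a number of its own. Counted from the complex of the two partners the barrier in electronic energy at B3LYP-D3(BJ)/def2-SVP in the gas phase is 6.9 kcal/mol higher than counted from the separated molecules. The depth of the complex is no sharp number here: in a double-zeta basis close partners borrow each other's basis functions, and that lowers both the complex and the transition state by a few kcal/mol against the separated molecules.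

Where does the step lead? The step has a reaction energy that comes to -32.6 kcal/mol between the minima at the two ends of the path, in electronic energy at ωB97M-V/def2-TZVP//B3LYP-D3(BJ)/def2-SVP in the gas phase. The path shows a reaction energy that comes to -28.0 kcal/mol between the minima at the two ends of the path, in electronic energy at B3LYP-D3(BJ)/def2-SVP in the gas phase.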